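Two reagents differ here in one group: `[CH:2]#[N+:4][S-:9]` carries hydrogen on C2, and `FC(F)(F)[C:2]#[N+:4][S-:9]` carries a trifluoromethyl group on that carbon. Both are chains of three atoms, C2, N4 and S9, with a triple bond between C2 and N4, a formal positive charge on N4 and a formal negative charge on S9. Both meet the same partner, the six-membered ring ketone `CO[C:6]1=[CH:5]CCCC1=O`. Its double bond joins C5 and C6. C6 carries a methoxy group and stands next to the ketone carbon, and C5 carries a hydrogen. The reaction of the hydrogen member, with its labels, is `[CH:2]#[N+:4][S-:9].CO[C:6]1=[CH:5]CCCC1=O>>CO[C@@:6]12C(=O)CCC[C@@H:5]1[CH:2]=[N:4][S:9]2`. C2-C5 forms and S9-C6 forms, while C5-C6 drops to a single bond and C2-N4 drops to a double bond. The product `CO[C@:6]12[S:9][N:4]=[CH:2][C@H:5]1CCCC2=O` has a new five-membered ring fused to the six-membered one, and `CO[C@@:6]12[S:9][N:4]=[C:2](C(F)(F)F)[C@@H:5]1CCCC2=O` has the same skeleton with the trifluoromethyl group in place. The varied group stands directly on C2, an atom that gains a bond.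

What does this change on C2 do to the barrier? How long are the two new bonds at the transition state of each member? Where does each reaction end?

Unless something else is named, an energy here is an electronic energy at ωB97M-V/def2-TZVP on geometries from B3LYP-D3(BJ)/def2-SVP in the gas phase, and a barrier is counted from the separated molecules. For the change on C2, from the hydrogen member to the trifluoromethyl member the barrier in electronic energy above the separated molecules at ωB97M-V/def2-TZVP//B3LYP-D3(BJ)/def2-SVP in the gas phase goes down by 6.2 kcal/mol, from 7.9 kcal/mol to 1.7 kcal/mol.

At the transition state, the bond to look at is C2-C5, the new bond on the carbon that carries the varied group. C2-C5 at the transition state of the trifluoromethyl member, 2.36 Å, is longer than that bond at the transition state of the hydrogen member, 2.22 Å. S9-C6 is the new bond at the other end of the chain, on the carbon that bears the methoxy group. S9-C6 at the transition state of the hydrogen member, 3.13 Å, is shorter than that bond at the transition state of the trifluoromethyl member, 3.27 Å.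

The progress of each bond is counted in bond order, and by bond order is meant the Wiberg bond order in the IAO basis, at B3LYP-D3(BJ)/def2-SVP. For the pair of forming bonds, the mean share of their change in bond order that the two forming bonds have made at the transition state of the hydrogen member, 20%, is larger than that at the transition state of the trifluoromethyl member, 14%. The transition state is early in both members. Which of the two new bonds has come further in the hydrogen member? At the transition state of the hydrogen member, S9-C6 is less advanced than C2-C5. How evenly do the two forming bonds change in each member? The synchronicity at the transition state of the hydrogen member, 0.60, and that at the transition state of the trifluoromethyl member, 0.60, are about the same.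

Each member ends in its fused ring product, and the reaction energy in electronic energy between the separate, relaxed molecules of the two sides at ωB97M-V/def2-TZVP//B3LYP-D3(BJ)/def2-SVP in the gas phase for the hydrogen member, -48.2 kcal/mol, is higher than that for the trifluoromethyl member, -57.7 kcal/mol. The geometry optimisations carry energies of their own, and the barrier in electronic energy above the separated molecules at B3LYP-D3(BJ)/def2-SVP in the gas phase for the trifluoromethyl member, -5.8 kcal/mol, is lower than that for the hydrogen member, 0.4 kcal/mol.

Does the C2-C5 distance at the transition state go along with the barrier in this pair?

In this pair the lower barrier in electronic energy above the separated molecules at ωB97M-V/def2-TZVP//B3LYP-D3(BJ)/def2-SVP in the gas phase goes with the longer C2-C5 distance at the transition state.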